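In `[CH2:7]=[CH:3][C:5](=[OH+])[C:4](=[CH2:1])CC` the ethyl group sits on C4, and C5 next door carries an oxygen with a positive charge and one hydrogen. C5 has a vinyl arm on each side. One arm is C4 with its methylene end C1, and the other is C3 with its methylene end C7. Neither C1 nor C7 carries a substituent. The product `CC[C:4]1=[C:5](O)[CH+:3][CH2:7][CH2:1]1` is a five-membered ring with the ethyl group and a hydroxyl group on neighbouring ring carbons. Its positive charge is drawn on C3. To get there, C7-C1 forms, and nothing is drawn as breaking. C7-C3, C4-C1 and the bond from C5 to oxygen each drop to a single bond, and C4-C5 rises to a double bond.

The forecaster pictured a four-electron electrocyclic closure of a cation spread over C1, C4, C5, C3 and C7. The forecaster reasoned, mistakenly, that the hydroxyl oxygen would ease the closure by sharing the charge, when that sharing stabilises the open cation more than the ring and so works against closure. The ethyl group on C4 was thought to help slightly. The two bare methylene ends should meet with no penalty. Leaning on that mistaken view of the oxygen, the forecaster concluded that the groups present should all favour the closure. It guessed a figure for the barrier from that picture. The forecaster expected the forming bond to be still long at the transition state.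

Now the saddle point itself. The calculation locates it with a single imaginary frequency of 433i cm-1, and the path runs in one stage. The optimised structure has C7-C1 at 2.18 Å at the transition state, set against C7-C1 at 1.53 Å at the product end of the path. The blind forecast of 2.15 Å for C7-C1 at the transition state was 0.03 Å too short, which counts as a hit.

How far have the bonds changed at this point? Here by bond order is meant the Wiberg bond order in the IAO basis, by charge the IAO charge, at B3LYP-D3(BJ)/def2-SVP. The new ring bond shows a C7-C1 bond order of 0.40 at the transition state. C7-C1 has covered 38% of the way to its product bond order. Three of the other bonds on the move show a C7-C3 bond order of 1.45, a C4-C1 bond order of 1.45 and a C3-C5 bond order of 1.36, though C3-C5 is drawn single on both sides and changes only in its computed order. The transition state is early.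

Next comes the height of the climb. What follows is electronic energy at ωB97M-V/def2-TZVP on geometries from B3LYP-D3(BJ)/def2-SVP in the gas phase wherever nothing else is named, with each barrier counted from the minimum at the reactant end of the path. The calculation gives a 14.4 kcal/mol barrier in electronic energy above the minimum at the reactant end of the path at ωB97M-V/def2-TZVP//B3LYP-D3(BJ)/def2-SVP in the gas phase. On that height, the blind forecast of 13.0 kcal/mol for the barrier in electronic energy above the minimum at the reactant end of the path at ωB97M-V/def2-TZVP//B3LYP-D3(BJ)/def2-SVP in the gas phase was 1.4 kcal/mol too low, which counts as a hit. A polar medium is worth a look too, and going from the gas phase to the SMD (solvation model based on density) continuum model of acetonitrile at B3LYP-D3(BJ)/def2-SVP, in electronic energy, lowers the barrier, counted from the reactant at its lowest located minimum, by 2.5 kcal/mol. The step ends with a -15.8 kcal/mol reaction energy in electronic energy between the minima at the two ends of the path at ωB97M-V/def2-TZVP//B3LYP-D3(BJ)/def2-SVP in the gas phase.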